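Question: for the ring-forming addition of `CN=O` to `C=CC(=C)C#N`, how does the calculated barrier depend on the level at which the energy is evaluated?

Answer. Start with the structures as drawn. The whole step is `N#C[C:9]([CH:3]=[CH2:7])=[CH2:2].C[N:5]=[O:8]>>C[N:5]1[CH2:2][C:9](C#N)=[CH:3][CH2:7][O:8]1`. In the diene `N#C[C:9]([CH:3]=[CH2:7])=[CH2:2]`, the four carbons C2, C9, C3 and C7 form the conjugated chain. C2 and C7 are the two methylene ends. C9 is an inner carbon and carries the cyano group, so C2 is the end next to that group, while C7 is attached to C3, which bears only a hydrogen. In the partner `C[N:5]=[O:8]`, N5 carries a methyl group and is doubly bonded to O8, which has no substituent.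

The product `C[N:5]1[CH2:2][C:9](C#N)=[CH:3][CH2:7][O:8]1` tells which ends meet. C2-N5 forms and C7-O8 forms, so the nitrogen goes to the methylene end beside the cyano-bearing carbon and the oxygen to the other end. C2-C9 drops to a single bond, C3-C7 drops to a single bond, and N5-O8 drops to a single bond. C9-C3 rises to a double bond, and the cyano group stays on that new double bond. At the saddle point the reacting atoms form a ring of six atoms, and its shape is endo.

What remains open cannot be read from drawings. How high is the barrier of this step? How does the number differ when the energy is evaluated again at other levels on structures that stay as they were optimised?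

An energy now needs its convention: energies are given in electronic energy at B3LYP-D3(BJ)/def2-SVP in the gas phase, unless something else is named, and a barrier is counted from the separated molecules. All stationary points were optimised at B3LYP-D3(BJ)/def2-SVP, and every other level is a single point on those structures.

The shifts are taken one level at a time, beginning with a change of functional in the same basis set: set against B3LYP-D3(BJ)/def2-SVP, PBE0-D3(BJ)/def2-SVP//B3LYP-D3(BJ)/def2-SVP moves the barrier, counted from the separated molecules, by 0.5 kcal/mol, which counts as about the same, both in electronic energy in the gas phase. Next the basis set is changed as well: set against B3LYP-D3(BJ)/def2-SVP, PBE0-D3(BJ)/def2-TZVP//B3LYP-D3(BJ)/def2-SVP raises the barrier, counted from the separated molecules, by 2.8 kcal/mol, both in electronic energy in the gas phase. For the remaining level, set against B3LYP-D3(BJ)/def2-SVP, ωB97X-D/def2-SVP//B3LYP-D3(BJ)/def2-SVP raises the barrier, counted from the separated molecules, by 5.0 kcal/mol, both in electronic energy in the gas phase.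

Now the barriers themselves, in the same order of levels: with the saddle point and the minima on both sides kept as optimised at B3LYP-D3(BJ)/def2-SVP, the barrier in electronic energy above the separated molecules in the gas phase comes to 0.6 kcal/mol at B3LYP-D3(BJ)/def2-SVP, 0.2 kcal/mol at PBE0-D3(BJ)/def2-SVP, 3.4 kcal/mol at PBE0-D3(BJ)/def2-TZVP and 5.6 kcal/mol at ωB97X-D/def2-SVP.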